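The bonds to make in `C/[N:1]=[N+:7](\C)[N-:4]C(=O)C(F)(F)F.CO[C:9]#[C:8]C>>CO[C:9]1=[C:8](C)[N:4](C(=O)C(F)(F)F)[N:7](C)[N:1]1C` are N1-C9 and N4-C8, and the drawing breaks none. The step drawn here, read from left to right, is a 1,3-dipolar cycloaddition of an azimine to an alkyne. The azimine `C/[N:1]=[N+:7](\C)[N-:4]C(=O)C(F)(F)F` is an open chain of three nitrogen atoms. N1 carries a methyl group and is drawn with a double bond to N7. N7 stands between N1 and N4, bears its own methyl group and has the formal positive charge. N4 has the formal negative charge and carries a trifluoroacetyl group, whose carbonyl carbon is joined to a trifluoromethyl group. The alkyne `C[C:8]#[C:9]OC` has its triple bond between C9 and C8; C9 bears a methoxy group through oxygen, and C8 bears a methyl group. The pairing of the ends is fixed by the drawing: the methylated end of the nitrogen chain goes to the methoxy carbon, and the acylated end goes to the methyl-bearing alkyne carbon. The product `CO[C:9]1=[C:8](C)[N:4](C(=O)C(F)(F)F)[N:7](C)[N:1]1C` is a five-membered ring of N1, N7, N4, C8 and C9, with three nitrogen atoms in a row closed by two carbon atoms. In it N1-N7 drops to a single bond, and C9-C8 is drawn as a double bond. The product carries no formal charge, and N7 has three single bonds, to N1, N4 and its methyl carbon. A barrier is counted from the separated molecules; all barriers rest on electronic energies from B3LYP-D3(BJ)/def2-SVP; the geometries are those optimised in the gas phase, and a solvent model enters by single-point energies on them. This step's barrier is 5.4 kcal/mol in the gas phase and 9.4 kcal/mol in a conductor-like polarizable continuum model of toluene: the change of medium shifts the barrier by +4.0 kcal/mol. In the class as counted, 406 steps, the shifts centre on a median of +2.0 kcal/mol, with eight of ten inside +0.8 kcal/mol to +3.3 kcal/mol; this step belongs to those counted and lies above that span. Where a further step of this class comes in, its barrier in the gas phase plus 2.0 kcal/mol stands for the one in the conductor-like model of toluene, the margin being 1.3 kcal/mol, the span's greatest distance from the median; the margin speaks of the shift alone and leaves open whether the continuum model is right; with 1.3 kcal/mol of margin on 2.0 kcal/mol, eight cases of ten share the sign of the shift, while its size runs from +0.8 kcal/mol to +3.3 kcal/mol. Worked through for this step, 5.4 kcal/mol plus 2.0 kcal/mol equals 7.4 kcal/mol; computed in the conductor-like model of toluene, the barrier is 9.4 kcal/mol; the gap, 2.0 kcal/mol, lies outside the margin; had nothing been added, 4.0 kcal/mol would lie between the two. B3LYP-D3(BJ)/def2-SVP puts this step's gas-phase barrier too low: on the same geometries ωB97M-V/def2-TZVP gives 12.9 kcal/mol.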